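Which groups sit on the reacting atoms in `[CH:1]#[N+:7][S-:2].CN(C)C(=O)[C:6]#[N:3]>>CN(C)C(=O)[c:6]1[s:2][n:7][cH:1][n:3]1`? C1 carries one hydrogen, and S2 is bonded to N7 alone. C6 carries the carbonyl carbon of a dimethylamide group, and N3 is the bare end of a nitrile.

As drawn, from left to right, this step is a 1,3-dipolar cycloaddition of a nitrile sulfide to a nitrile.

What is each molecule? The nitrile sulfide `[CH:1]#[N+:7][S-:2]` is a chain of the three atoms C1, N7 and S2, with a triple bond C1-N7, a formal positive charge on N7 and a formal negative charge on S2. The nitrile `CN(C)C(=O)[C:6]#[N:3]` holds the triple bond N3-C6, and the amide nitrogen next to its carbonyl carbon bears two methyl groups. The product `CN(C)C(=O)c1ncns1` is a neutral five-membered ring of two carbons, two nitrogens and one sulfur, and it carries the dimethylamide group and one hydrogen.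

Which bonds are new? Two bonds form, C1-N3 and S2-C6, and each joins an end of the nitrile sulfide to an end of the nitrile.

Which bonds are gone? As drawn, none breaks: C1-N7 and N3-C6 are triple bonds on the left and ring bonds on the right.

What sits at the reacting atoms in the product? C1 is the ring carbon with the hydrogen, bonded to N7 and N3. C6 is the ring carbon with the dimethylamide group, bonded to S2 and N3.

Electronic energies in the gas phase are used throughout; the geometries come from B3LYP-D3(BJ)/def2-SVP and stay the same at both levels; reaction energies are differences between the separate, relaxed molecules of the two sides.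

At B3LYP-D3(BJ)/def2-SVP this step's reaction energy is -58.7 kcal/mol; at B3LYP-D3(BJ)/def2-TZVP it is -55.4 kcal/mol: a shift of +3.3 kcal/mol.

For this class (61 counted steps), the shift has its median at +3.3 kcal/mol; +2.6 kcal/mol to +4.0 kcal/mol holds eight of ten; among those counted, this step lies inside that span.

With a further step of this class in hand, the reaction energy at B3LYP-D3(BJ)/def2-TZVP is estimated as the one at B3LYP-D3(BJ)/def2-SVP plus 3.3 kcal/mol, with a margin of 0.7 kcal/mol, that span's farthest reach from its median; that margin is on the change of level alone.

Worked on this step, -58.7 kcal/mol plus 3.3 kcal/mol makes -55.4 kcal/mol: the value at B3LYP-D3(BJ)/def2-TZVP, to the tenth.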